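`[CH3:8][c:3]1cc(C)c[c:7]([CH3:1])[c:2]1-[n:5]1[c:9]2c(c(N[C@H](CCC)C)nc([n:6]2)C)n[n:4]1`

The part that moves is the N5-C2 bond, the single link between the five-membered ring of a fused bicycle and a benzene ring carrying methyl groups. Here is the whole molecule: `[CH3:8][c:3]1cc(C)c[c:7]([CH3:1])[c:2]1-[n:5]1[c:9]2c(c(N[C@H](CCC)C)nc([n:6]2)C)n[n:4]1`

What happens here is a rotation about the bond that joins two aromatic rings, by way of the flat form. Of the four atoms beside the axis, N4 is bare, C9 belongs to a fused ring, C7 bears a methyl group and C3 bears a methyl group. The origin of energies and geometries is a neural network potential named OrbMol v2.

The forecaster started from the methyl groups on C3 and C7, reasoning that a flat arrangement pushed them into the edges of the fused bicycle and that the rings began close to perpendicular. Little conjugation was lost that way, and the forecaster took the unequal neighbours of N5 as the only pull away from a right angle. The barrier looked gentler than in a biaryl with substituents on both rings, as the five-membered ring splayed its outer angles and neither N4 nor C9 carried a group pointing at the methyls. N4 offered only a lone pair to the methyl on C3 through H8, and the forecaster rated the side where N6 met the methyl on C7 through H1 as the tighter one, with the six-membered edge reaching further toward it. In the flat form the forecaster pictured the methyls bending away, the N5-C2 bond stretching little and the angles at C2 opening, with some conjugation repaying part of the cost. Lone pair repulsion and methyl crowding still seemed to demand real energy, and the forecaster committed to one figure for the twist and one for the barrier.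

Geometry comes first in my notes, then the energy. The angle between the two ring planes is about 75° in the form it leaves, 3° in the transition structure and about 75° in the form it reaches. The guess for the twist at the start, 82°, lay about 7° too wide. At the saddle point C9 faces C7 and N4 faces C3. On the edge where C9 faces C7, the closest contact at the saddle point is N6···H1 at 2.38 Å, and on the edge where N4 faces C3, the closest contact at the transition state is N4···H8 at 2.40 Å. N5-C2 measures 1.46 Å in the transition state, against 1.43 Å in the form it leaves and 1.43 Å in the form it reaches. In the form it leaves the angle N4-N5-C2 is 121°, at the transition state 115°, in the form it reaches 121°. The torsion angle C9-N5-C2-C3 is 177° at the transition state. The potential mimics ωB97M-V with def2-TZVPD.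

Now for the number the forecast staked itself on. Numbers mean gas-phase electronic energy, measured from the starting minimum. The passage costs a climb of 21.4 kcal/mol to the saddle point. One initial conformer lies behind the barrier. For the barrier the guess was 11.0 kcal/mol, 10.4 kcal/mol too low. The end minus the start is 0.0 kcal/mol, too little to call one the lower. Only this passage was computed, not the one that brings C9 past C3.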